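Step to keep for later: `c1c(cc(-c2oc(nn2)CSc2cnn(c([c:5]2[Cl:6])=O)C(C)(C)C)cc1C)C.n1[n-:8]ccc1>>c1[n:8](-[c:5]2c(=O)n(C(C)(C)C)ncc2SCc2nnc(o2)-c2cc(C)cc(c2)C)ncc1.[Cl-:6]`.

The forecaster reasoned that the ring would be activated only moderately. It argued that the carbonyl group next to C5 could not take up the charge directly. It reasoned that the charge would run through the sulfur-bearing carbon and end on the ring nitrogen. The forecaster expected some inductive pull from the oxadiazole on the side chain. To the forecaster the pyrazolide was a delocalised and fairly weak anionic nucleophile. It reasoned that such a nucleophile would push the transition state later. The forecaster judged chloride a good leaving group in gas phase. It expected any addition intermediate to be shallow. It pictured a single transition state with both bonds substantially engaged.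

The forecaster expected C5-N8 at that transition state to be short of a loose contact and longer than the final bond. It expected C5-Cl6 to be stretched moderately. It reasoned that the stabilisation gained as the partners came together would count against the step. It thought that the lost ring conjugation and the weak nucleophile would also raise the barrier. The forecaster expected delocalisation of the charge in the ring to lower it. From these points the forecaster inferred one figure for the barrier in free energy.

The change drawn is an attack of an anion at an aromatic carbon that bears a halogen.

C5-N8 forms and C5-Cl6 breaks in this step.

The neural network potential OrbMol v2 gave both energies and geometries.

For the energies, barriers start from the complex of both partners, in gas-phase free energy (298 K, 1 atm, low modes after Grimme).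

The computation finds a barrier of 12.4 kcal/mol. The blind guess of 15.0 kcal/mol for the barrier lay 2.6 kcal/mol too high. Across the step comes a reaction energy of -27.2 kcal/mol, between the minima at either end, the products staying together as one complex. The barrier starts from one arrangement and conformer of the partners, and a lower one may exist.

Bonds next: GFN2-xTB supplied the Wiberg bond orders and the charges.

The saddle point shows a C5-N8 distance of 2.02 Å in the transition structure. The forecast of 1.90 Å for C5-N8 was 0.12 Å too short. As a reference for this bond, the optimised structures give C5-N8 of length 1.41 Å at the path's product end. The structure at the transition state carries C5-N8 with a bond order of 0.37 in the transition structure and C5-Cl6 with a bond order of 0.97.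

The bond to chlorine has C5-Cl6 of length 1.72 Å at the start of the path and C5-Cl6 measuring 1.74 Å at the transition state. The forecast of 1.95 Å for C5-Cl6 proved 0.21 Å too long. The potential approximates ωB97M-V/def2-TZVPD. A correction fitted to DFT on like steps lowered the energy of the saddle point by three tenths of a kcal/mol.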